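Look first at what sits on the reacting atoms. In `C1CC1[N+:4](=[CH2:1])[O-:5]` the carbon C1 is a bare methylene end, N4 carries a cyclopropyl ring and a formal positive charge, and O5 carries the formal negative charge. In `C[C:3]#[CH:9]` the carbon C3 bears a methyl group, while C9 bears only a hydrogen. What has to happen to reach `C[C:3]1=[CH:9][CH2:1][N:4](C2CC2)[O:5]1`? C1-C9 forms and O5-C3 forms, and a ring closes. As drawn, C1-N4 drops to a single bond and C3-C9 drops to a double bond. The cyclopropyl ring and the methyl group are the same on both sides.

How high would you put the climb with no computer at hand? The forecaster reasoned that the methyl group makes the alkyne a less reactive partner than an activated one. It reasoned that the cyclopropyl group on nitrogen should change the barrier no differently from a simple alkyl group. The reaction energy was expected to be strongly negative, because two pi bonds would be traded for two sigma bonds. The forecaster thought that the new ring costs little.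

Now you need an energy, and with it a convention: energies are given in electronic energy at ωB97M-V/def2-TZVP//B3LYP-D3(BJ)/def2-SVP in the gas phase, unless something else is named, and a barrier is counted from the separated molecules. For this saddle point, where the reacting atoms form a ring of five atoms, the calculation finds a 14.0 kcal/mol barrier in electronic energy above the separated molecules at ωB97M-V/def2-TZVP//B3LYP-D3(BJ)/def2-SVP in the gas phase. On the height of the climb, the blind forecast of 18.5 kcal/mol for the barrier in electronic energy above the separated molecules at ωB97M-V/def2-TZVP//B3LYP-D3(BJ)/def2-SVP in the gas phase lies 4.5 kcal/mol over the calculated value. The blind forecast of -52.0 kcal/mol for the reaction energy in electronic energy between the separate, relaxed molecules of the two sides at ωB97M-V/def2-TZVP//B3LYP-D3(BJ)/def2-SVP in the gas phase is exactly the calculated value and counts as a hit.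

Is that one number the barrier? It is one of several for the same saddle point. Change only the level, and keeping the structures of the saddle point and of the minima on both sides as B3LYP-D3(BJ)/def2-SVP gave them, the barrier in electronic energy above the separated molecules in the gas phase is 9.3 kcal/mol at B3LYP-D3(BJ)/def2-SVP, 11.2 kcal/mol at M06-2X/6-31G(d), 14.4 kcal/mol at ωB97X-D/6-311+G(d,p) and 14.0 kcal/mol at ωB97M-V/def2-TZVP. Taken as shifts against the geometry's own level, going from B3LYP-D3(BJ)/def2-SVP to M06-2X/6-31G(d)//B3LYP-D3(BJ)/def2-SVP, in electronic energy in the gas phase, raises the barrier, counted from the separated molecules, by 1.9 kcal/mol. Likewise, going from B3LYP-D3(BJ)/def2-SVP to ωB97X-D/6-311+G(d,p)//B3LYP-D3(BJ)/def2-SVP, in electronic energy in the gas phase, raises the barrier, counted from the separated molecules, by 5.1 kcal/mol.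

What does a surrounding medium do? With toluene in one continuum model, going from the gas phase to a conductor-like polarizable continuum model of toluene at B3LYP-D3(BJ)/def2-SVP, in electronic energy, raises the barrier, counted from the separated molecules, by 1.8 kcal/mol. In the other model of toluene, going from the gas phase to the SMD (solvation model based on density) continuum model of toluene at B3LYP-D3(BJ)/def2-SVP, in electronic energy, raises the barrier, counted from the separated molecules, by 1.6 kcal/mol. For acetonitrile, going from the gas phase to a conductor-like polarizable continuum model of acetonitrile at B3LYP-D3(BJ)/def2-SVP, in electronic energy, raises the barrier, counted from the separated molecules, by 3.2 kcal/mol, and going from the gas phase to the SMD (solvation model based on density) continuum model of acetonitrile at B3LYP-D3(BJ)/def2-SVP, in electronic energy, raises the barrier, counted from the separated molecules, by 2.6 kcal/mol.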